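Here is the step, and you can read the groups at its reacting atoms straight off the drawing: `CS[C:8](=[S:5])[O:2][CH2:6][CH2:3]OC(C)=O>>CS[C:8]([SH:5])=[O:2].CC(=O)O[CH:3]=[CH2:6]`. As drawn, from left to right, this step is a Chugaev elimination. What sits at C8? You find a methylsulfanyl group, a double bond to S5 and a single bond to O2. This is the dithiocarbonate end of the reactant, and O2 links it to a two-carbon chain. Now follow that chain. C6 is a methylene carbon bearing O2, and its neighbour C3 bears the acetoxy group, which makes the far end of the reactant an acetate ester. C3 also carries two hydrogens, and H3 is the one that reacts. What do you have on the product side? You have two molecules: vinyl acetate, and the monomethyl ester of dithiocarbonic acid. Which bonds are new, and which are gone? H3-S5 forms, H3-C3 breaks and C6-O2 breaks, and you can say that H3 passes from C3 to S5. What about the bonds that remain? C3-C6 rises to a double bond, O2-C8 rises to a double bond, and C8-S5 drops to a single bond. A reaction energy is the difference between the separate, relaxed molecules of the two sides; all energies are electronic energies in the gas phase; one set of geometries, optimised at B3LYP-D3(BJ)/def2-SVP, serves both levels. The reaction energy of this step is 12.8 kcal/mol at M06-2X/def2-TZVP, 11.5 kcal/mol at ωB97M-V/def2-TZVP: a shift of -1.3 kcal/mol. For this class (148 counted steps), the same change of level shifts the reaction energy by -0.8 kcal/mol in the median, by -1.5 kcal/mol to -0.3 kcal/mol in eight of ten; this step is among those counted and lies inside that span. With a further step of this class in hand, the reaction energy at ωB97M-V/def2-TZVP is estimated as the one at M06-2X/def2-TZVP less 0.8 kcal/mol, allowing 0.7 kcal/mol (how far that span reaches from its median); it is the shift's spread that the margin measures: how near either level comes to the true value is another matter. Applied to this step, the rule turns 12.8 kcal/mol into 12.0 kcal/mol (less 0.8 kcal/mol); at ωB97M-V/def2-TZVP the calculation gives 11.5 kcal/mol, a gap of 0.5 kcal/mol, inside the margin.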